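`[H]/N=[C:5]1/C[C:6](C)=[N:1]/[C:8]1=N/[H]`

The ring of atoms in which the bonds change is C5, C6, N1 and C8, four atoms at the saddle point of the step `[H]/N=[C:5]1/C[C:6](C)=[N:1]/[C:8]1=N/[H]>>[H]/N=[C:5]1/C[C:6]1(C)[N:1]=[C:8]=N`. The bonds that change in this step: a carbon-carbon bond forms, a carbon-carbon bond breaks, a carbon-nitrogen single bond becomes a double bond and a carbon-nitrogen double bond becomes a single bond; the members of its class, steps that start from one molecule, drawn from two public data sets and recomputed here, share this pattern. In the steps of one class the same bonds change and the same ones share an atom; the members have at most 10 non-hydrogen atoms. The reactant is a five-membered ring of one nitrogen and four carbons. N1 is double-bonded to C6 and single-bonded to C8, C8 is bonded to C5, and a methylene group links C5 to C6. C6 carries a methyl group, and N1 bears no hydrogen. C5 and C8 each carry an exocyclic imino group with a hydrogen on its nitrogen, so two imine carbons are direct neighbours in the ring. The C8-C5 bond breaks, and the five-membered ring opens between these two carbons. C5-C6 is the new bond, joining the imine carbon C5 to the methyl-bearing C6, two atoms that in the reactant are linked through the methylene group. The C6-N1 bond drops to a single bond, and C8-N1 rises to a double bond. New in the product is a three-membered ring of C5, C6 and the methylene carbon. C5 bears its imino group outside that ring, and C6 bears the methyl group and N1. C8 is now the centre of a carbodiimide unit, double-bonded to N1 and to its terminal nitrogen. In this class one molecule passes through the saddle point; its barriers here are measured from the minimum at the reactant end of the path, at B3LYP-D3(BJ)/def2-SVP, on that level's own geometries and harmonic frequencies, the gas ideal at 1 atm, 298.15 K. A Gibbs free energy of activation adds to the electronic barrier the changes in zero-point energy, thermal enthalpy and, times minus the temperature, entropy. In free energy the barrier of this step reads 82.6 kcal/mol, in electronic energy 86.6 kcal/mol: they differ by the correction, -4.0 kcal/mol. -1.0 kcal/mol is the entropy term by itself: translation and nearly all rotation of the single molecule carry through to the saddle point unchanged. The class is counted over 139 steps: their median correction is -2.2 kcal/mol, and four in five of them fall between -4.0 kcal/mol and -0.6 kcal/mol; the step told here lies at the lower end of that range. On a further step of the class take 2.2 kcal/mol off the electronic barrier and keep a margin of 1.8 kcal/mol: that held in at least four of five counted steps. Tried on this step: 86.6 kcal/mol with 2.2 kcal/mol taken off comes to 84.4 kcal/mol; the calculation gives 82.6 kcal/mol: 1.8 kcal/mol off, inside the margin.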